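The step as drawn is `C=C/[CH:4]=[N+:2](/C)[O-:3].C[C:9](C)=[N:1]CC#N>>C=C[C@@H:4]1[N:2](C)[O:3][N:1](CC#N)[C:9]1(C)C`. On the nitrone, C4 carries a vinyl group and a hydrogen, N2 carries a methyl group and the formal positive charge, and O3 carries the formal negative charge. On the imine, C9 carries two methyl groups and N1 carries a cyanomethyl group.

Which bonds change? C4-C9 and O3-N1 form, and C4-N2 and C9-N1 each drop to a single bond. The new ring holds C4, N2, O3, N1 and C9, five atoms in all. The saddle point between the two ends is the exo one.

The step drawn here, read from left to right, is a 1,3-dipolar cycloaddition of a nitrone to an imine. This way round is one of two ways in which these two partners could add; calculation alone does not settle which way such partners take in an experiment.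

How high is that saddle point, and what happens to the figure when the way of counting changes? To settle the first question, unless the sentence names something else, read every energy as electronic energy at ωB97M-V/def2-TZVP on geometries from B3LYP-D3(BJ)/def2-SVP in the gas phase and every barrier as measured from the separated molecules. The calculation arrives at a barrier of 30.5 kcal/mol at ωB97M-V/def2-TZVP//B3LYP-D3(BJ)/def2-SVP in the gas phase, in electronic energy, above the separated molecules.

What happens once the nuclei are allowed to move? With zero-point energy counted in, the same saddle point has a barrier of 32.2 kcal/mol at ωB97M-V/def2-TZVP//B3LYP-D3(BJ)/def2-SVP in the gas phase, in electronic energy with zero-point energy, above the separated molecules. The next kind of energy brings a barrier of 31.2 kcal/mol at ωB97M-V/def2-TZVP//B3LYP-D3(BJ)/def2-SVP in the gas phase, in enthalpy, above the separated molecules. The step to free energy gives a barrier of 46.5 kcal/mol at ωB97M-V/def2-TZVP//B3LYP-D3(BJ)/def2-SVP in the gas phase, in free energy (harmonic, 1 atm), above the separated molecules.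

What do the soft vibrations do to that figure? The treatment of low modes after Grimme gives each vibration an entropy between that of a harmonic oscillator and that of a free rotor, nearer the rotor the softer the vibration, while zero-point energy and enthalpy stay harmonic. Treated this way, the saddle point has a barrier of 46.8 kcal/mol at ωB97M-V/def2-TZVP//B3LYP-D3(BJ)/def2-SVP in the gas phase, in free energy (low modes after Grimme, 1 atm), above the separated molecules.

And the standard state? A change of standard state brings a barrier of 44.6 kcal/mol at ωB97M-V/def2-TZVP//B3LYP-D3(BJ)/def2-SVP in the gas phase, in free energy (harmonic, 1 M), above the separated molecules. With the low modes after Grimme, the same change brings a barrier of 44.9 kcal/mol at ωB97M-V/def2-TZVP//B3LYP-D3(BJ)/def2-SVP in the gas phase, in free energy (low modes after Grimme, 1 M), above the separated molecules.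

What do other levels make of the same structures? On the geometries optimised at B3LYP-D3(BJ)/def2-SVP, the saddle point's and those of the minima on both sides, the barrier in electronic energy above the separated molecules in the gas phase comes to 26.0 kcal/mol at B3LYP-D3(BJ)/def2-SVP, 33.2 kcal/mol at M06-2X/def2-TZVP, 23.9 kcal/mol at PBE0-D3(BJ)/def2-SVP, 32.7 kcal/mol at ωB97X-D/def2-TZVP and 30.5 kcal/mol at ωB97M-V/def2-TZVP. Each can be set against the level of the geometries. From B3LYP-D3(BJ)/def2-SVP to M06-2X/def2-TZVP//B3LYP-D3(BJ)/def2-SVP the barrier, counted from the separated molecules, rises by 7.2 kcal/mol; both barriers are in electronic energy in the gas phase. From B3LYP-D3(BJ)/def2-SVP to ωB97X-D/def2-TZVP//B3LYP-D3(BJ)/def2-SVP the barrier, counted from the separated molecules, rises by 6.7 kcal/mol; both barriers are in electronic energy in the gas phase. From B3LYP-D3(BJ)/def2-SVP to PBE0-D3(BJ)/def2-SVP//B3LYP-D3(BJ)/def2-SVP the barrier, counted from the separated molecules, falls by 2.1 kcal/mol; both barriers are in electronic energy in the gas phase.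

What does a surrounding medium do? For the first solvent, going from the gas phase to a conductor-like polarizable continuum model of toluene at B3LYP-D3(BJ)/def2-SVP, in electronic energy, raises the barrier, counted from the separated molecules, by 2.2 kcal/mol, and going from the gas phase to the SMD (solvation model based on density) continuum model of toluene at B3LYP-D3(BJ)/def2-SVP, in electronic energy, raises the barrier, counted from the separated molecules, by 2.7 kcal/mol. For the second solvent, going from the gas phase to a conductor-like polarizable continuum model of acetonitrile at B3LYP-D3(BJ)/def2-SVP, in electronic energy, raises the barrier, counted from the separated molecules, by 4.0 kcal/mol, and going from the gas phase to the SMD (solvation model based on density) continuum model of acetonitrile at B3LYP-D3(BJ)/def2-SVP, in electronic energy, raises the barrier, counted from the separated molecules, by 3.7 kcal/mol.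

Where does the step lead? The path closes with a 26.4 kcal/mol reaction energy at B3LYP-D3(BJ)/def2-SVP in the gas phase, in electronic energy, between the minima at the two ends of the path. It closes with a 17.0 kcal/mol reaction energy at ωB97M-V/def2-TZVP//B3LYP-D3(BJ)/def2-SVP in the gas phase, in electronic energy, between the minima at the two ends of the path.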